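`CC(C)[C:7]([O:2][CH2:6][CH:9]=[CH2:3])=[S:8]>>CC(C)[C:7](=[O:2])[S:8][CH2:3][CH:9]=[CH2:6]`

`c1ccc([C:7]([O:2][CH2:6][CH:9]=[CH2:3])=[S:8])nc1>>c1ccc([C:7](=[O:2])[S:8][CH2:3][CH:9]=[CH2:6])nc1`

Each of the two reactions drawn here, read from left to right, is a [3,3] rearrangement of an O-allylic thiono compound to the S-allylic thiolo compound, drawn as one step.

Both reactions use the same chain of six atoms: S8, C7, O2, C6, C9 and C3. In each reactant, C7 is a thiocarbonyl carbon, with a double bond to S8 and a single bond to O2. O2 carries an allyl group through its methylene carbon C6; C9 is the central carbon of that group, and C3 is its terminal methylene carbon, double-bonded to C9. The two ends of the chain, S8 and C3, join in the one step drawn: the S8-C3 bond forms and the O2-C6 bond breaks. Along the chain, C7-O2 rises to a double bond, S8-C7 drops to a single bond, C6-C9 rises to a double bond and C9-C3 drops to a single bond. The one group that differs stands on C7, an atom that keeps its three neighbours and lies between O2 and S8. The isopropyl member has an isopropyl group there, bonded through its central carbon; the 2-pyridyl member has a pyridine ring, bonded through the ring carbon next to the nitrogen. Both groups lie outside the chain, directly next to C7. The products are thioesters: each keeps its group on C7, now a carbonyl carbon, and S8 bears the allyl group through C3, with C6 as the new terminal methylene carbon.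

Either member's barrier starts from the reactant at its lowest located minimum; the geometries come from B3LYP-D3(BJ)/def2-SVP for both levels; a gap is called only where it is larger than 1.0 kcal/mol; all barriers here are electronic energies in the gas phase. The members are compared by their boat transition states, and the chair ones are left out.

At B3LYP-D3(BJ)/def2-SVP the calculation gives 27.6 kcal/mol for the isopropyl member and 29.3 kcal/mol for the 2-pyridyl member: the two lie 1.7 kcal/mol apart, and the isopropyl member has the lower barrier.

At ωB97M-V/def2-TZVP, the isopropyl member has a barrier of 32.9 kcal/mol and the 2-pyridyl member one of 33.6 kcal/mol: the two lie 0.7 kcal/mol apart, too close to call.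

Set against B3LYP-D3(BJ)/def2-SVP, ωB97M-V/def2-TZVP moves the isopropyl member's barrier by +5.3 kcal/mol and the 2-pyridyl member's by +4.3 kcal/mol; the 2-pyridyl member's barrier less the isopropyl member's makes a gap of +1.7 kcal/mol before the change and of +0.7 kcal/mol after, a move of 1.0 kcal/mol.

For the 143 pairs counted in this class, which 121 reactions make up, a gap moves by 0.4 kcal/mol in the median where a barrier moves by 5.1 kcal/mol (sizes alone), and by 0.8 kcal/mol or less in eight pairs of ten; where the gap is called at B3LYP-D3(BJ)/def2-SVP, in 79 pairs, the order holds at ωB97M-V/def2-TZVP in 68, turns in none and is too close to call in 11; this pair is one of those counted.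

If a further pair of this class is in question, what the gap is at B3LYP-D3(BJ)/def2-SVP serves as the estimate at ωB97M-V/def2-TZVP, and 0.8 kcal/mol is what eight of ten keep within; a barrier by itself moves by 5.1 kcal/mol in the median, at least twice as far as a gap (0.4 kcal/mol); the 0.8 kcal/mol comes from the spread of the gaps' moves and holds nothing of the error of either level.

This pair's gap moves by 1.0 kcal/mol, beyond the 0.8 kcal/mol that eight of ten keep; the pair's order, called at B3LYP-D3(BJ)/def2-SVP, comes too close to call at ωB97M-V/def2-TZVP.

How often such an estimate holds was counted on some computed cases of the class; for further cases it may hold less often.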